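`O=C(c1cc(O)c(O)c(OC[CH:1]=[CH2:6])[c:7]1)n1nnc2ccccc21`

How high is the barrier between the aryl radical at C7 and C6, the terminal alkene carbon of the allyl group on the same molecule? The step as drawn is `O=C(c1cc(O)c(O)c(OC[CH:1]=[CH2:6])[c:7]1)n1nnc2ccccc21>>O=C(c1cc(O)c(O)c2[c:7]1[CH2:6][CH:1]CO2)n1nnc2ccccc21`. This is a six-membered ring closure by an aryl radical onto an allyl group.

Start with the left-hand structure. C7 is the ring carbon that carries the open valence. One of its ring neighbours bears the allyloxy oxygen, and the other bears the carbonyl group, which is joined to a nitrogen of the benzotriazole unit. Two hydroxyl groups sit on the neighbouring ring carbons beyond the allyloxy position. The allyl chain runs from that oxygen through a methylene group to C1, which is double-bonded to C6.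

On the right, C6-C7 is the new bond and C6-C1 becomes a single bond. The open valence now sits on C1, next to the methylene group.

What does the transition state look like? How long is the forming bond there, and how does the alkene bond compare with its length on either side of the step? The optimised structure has C6-C7 measuring 2.34 Å at the saddle point, beside a C6-C1 separation of 1.34 Å in the transition structure. The alkene has C6-C1 measuring 1.32 Å at the start of the path. The closed ring has C6-C7 measuring 1.51 Å at the path's product end, beside C6-C1 measuring 1.48 Å at the end of the path.

Now for the energies. Here, the scale is gas-phase free energy (298 K, 1 atm, Grimme's treatment of low modes), from the minimum on the reactant side. The origin of structures and energies is the neural network potential OrbMol v2.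

How high is the climb to that transition state? Ring closure comes with a barrier of 8.7 kcal/mol. And where does the step finish? The calculation places it at a -33.9 kcal/mol reaction energy between the minima at either end. One initial conformer lies behind the barrier. The potential approximates ωB97M-V/def2-TZVPD.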